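In `COC(=O)c1cc[c:6]([O:8]/[C:1](C(F)(F)F)=[N:5]/C)cc1>>COC(=O)c1cc[c:6]([N:5](C)[C:1](C(F)(F)F)=[O:8])cc1`, C6-N5 is the bond to be made and C6-O8 the bond to be broken. As drawn, from left to right, this step is a Chapman rearrangement. The reactant is an aryl imidate. C6 is a carbon of a benzene ring, and the ring carbon directly across from it carries the methyl ester group. Each ring carbon next to C6 bears a hydrogen as its only substituent. O8 joins C6 to C1, and C1 carries a trifluoromethyl group beside its double bond to N5. N5 bears a methyl group and, in the reactant, has C1 as its only other neighbour. The product is an amide: N5 is bonded to three carbons, namely C6, C1 and the methyl carbon, and C1 carries O8 as its carbonyl oxygen together with the trifluoromethyl group. O8 and N5 are both bonded to C1 in the reactant, so C6 exchanges one neighbour of C1 for the other. The aryl group is thus attached through oxygen on the left of the drawing and through nitrogen on the right. In the same step, C1-N5 drops to a single bond and O8-C1 rises to a double bond. The level is B3LYP-D3(BJ)/def2-SVP throughout, and the kind of energy is electronic; the geometries are those optimised in the gas phase, and a solvent model enters by single-point energies on them; barriers are heights above the reactant at its lowest located minimum. For this step a barrier of 41.9 kcal/mol in the gas phase stands beside one of 40.4 kcal/mol in a conductor-like polarizable continuum model of toluene; that makes a shift of -1.5 kcal/mol. Taking the 151 counted steps of the class together, the shift of the barrier has -1.1 kcal/mol as its median and -1.9 kcal/mol to -0.6 kcal/mol as the span of eight in ten; this step, itself counted, lies within that span. With a further step of the class in view, take 1.1 kcal/mol off the value in the gas phase, and the result estimates that step's barrier in the conductor-like model of toluene; the margin that goes with the estimate is 0.8 kcal/mol (so far does the span reach from its median); the margin is on the shift alone, not on how true the continuum model is; the margin of this class is larger than half of its median shift (0.8 kcal/mol against 1.1 kcal/mol): in eight of ten counted steps the barrier shifts the same way, by -1.9 kcal/mol at one end and -0.6 kcal/mol at the other. Carried out on this step, the rule gives 41.9 kcal/mol less 1.1 kcal/mol, that is 40.8 kcal/mol; in the conductor-like model of toluene the calculation finds 40.4 kcal/mol, and that leaves 0.4 kcal/mol, inside the margin; the barrier in the gas phase, left as it is, lies 1.5 kcal/mol from the value computed in the conductor-like model of toluene.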